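Bonds to make and break in `[BH3-:9][NH3+:1].c1cc(C[CH:3]=[O:7])ccn1>>[BH2:9][NH2:1].c1cc(C[CH2:3][OH:7])ccn1`: H1-O7 and H9-C3 form, H1-N1 and B9-H9 break. As drawn, from left to right, this step is a transfer of two hydrogens from an amine borane to a carbonyl group.

The amine borane `[BH3-:9][NH3+:1]` is B9 joined to N1, with a formal negative charge on B9 and a formal positive charge on N1. B9 bears three hydrogens, and H9 is one of them. N1 bears three hydrogens as well, and H1 is one of those. Nothing else is attached to either atom: no carbon, no ring. So the two hydrogens that leave sit on neighbouring atoms, one on B9 and one on N1.

The other molecule, `[O:7]=[CH:3]Cc1ccncc1`, is an aldehyde. C3 is the carbonyl carbon: it carries one hydrogen, a double bond to O7, and a methylene group. That methylene group links C3 to a pyridine ring, a six-membered ring with one ring nitrogen, and it sits on the ring carbon opposite that nitrogen. O7 bears nothing but its double bond to C3. The ring nitrogen carries no hydrogen, and no bond of the ring or of the methylene group changes in this step.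

H9 goes from B9 to C3, and H1 goes from N1 to O7. C3-O7 drops to a single bond. New in `[OH:7][CH2:3]Cc1ccncc1` are the H9-C3 and H1-O7 bonds: C3 now bears two hydrogens, and O7 is a hydroxyl group at the end of a two-carbon chain on the ring. In `[BH2:9][NH2:1]`, B9 and N1 each bear two hydrogens, and the formal charges are gone.

Counted from the complex of the two partners: electronic energies, gas phase, geometries from B3LYP-D3(BJ)/def2-SVP throughout. From the separated molecules this step's barrier at B3LYP/def2-SVP reads 1.8 kcal/mol; they first bind to a complex 7.9 kcal/mol below them, and from that complex the barriers here are counted. Keep basis-set superposition in mind: with a double-zeta basis, partners that sit close use each other's basis functions, so the complex and the saddle point both come out a few kcal/mol too low relative to the separated molecules. From B3LYP/def2-SVP to B3LYP-D3(BJ)/def2-SVP this step's barrier goes from 9.7 kcal/mol to 8.6 kcal/mol: by -1.1 kcal/mol. The 155 steps of its class computed alike show -1.3 kcal/mol in the median for that change, eight of ten between -2.3 kcal/mol and -0.7 kcal/mol: this step lies inside that span. For a next step of this class computed alike: add the class's median to the barrier at B3LYP/def2-SVP and allow for 1.0 kcal/mol: in eight of ten or more of these steps the sum lay that near the barrier at B3LYP-D3(BJ)/def2-SVP. On this step itself 9.7 kcal/mol with the median added gives 8.4 kcal/mol, 0.2 kcal/mol from the 8.6 kcal/mol at B3LYP-D3(BJ)/def2-SVP: within that allowance; without the median added the miss is 1.1 kcal/mol; this step is itself among the 155 steps counted.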